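`NC(=O)[CH:3](O)[C-:5]=[NH2+:9]>>NC(=O)/[C:3](O)=[CH:5]/[NH2:9]` is the first reaction, and `[H]/[O+:8]=[C-:7]/[CH:12](O)[C:10](=C)N>>C=[C:10](N)/[C:7]([OH:8])=[CH:12]\O` is the second. How far apart do the barriers of the hydrogen migration and of the carbon migration lie in electronic energy, how far apart in free energy, and which of the two is the higher?

The reactant of the first reaction, `NC(=O)[CH:3](O)[C-:5]=[NH2+:9]`, is a chain of three carbon atoms. One end is a primary amide group: a carbonyl carbon with its oxygen and an amino group. The middle carbon, C3, carries a hydroxyl group, the hydrogen H3, the amide carbon and C5. The other end, C5, is drawn with two neighbours, C3 and N9, and with a negative formal charge. Its double bond runs to N9, which holds two hydrogens and the positive formal charge. The molecule is neutral overall. C3-H3 breaks and C5-H3 forms. H3 moves from C3 to its neighbour C5. The bonds beside them are redrawn: N9-C5 drops to a single bond, and C3-C5 rises to a double bond. At the saddle point C3, C5 and H3 make up a ring of three, and N9 stands outside it. The product, `NC(=O)/[C:3](O)=[CH:5]/[NH2:9]`, is free of formal charges. N9 is a plain amino group on C5, C5 holds the former H3, and C3 keeps its hydroxyl group and the amide group. New at the end is an alkene with an amino group on one carbon and a hydroxyl group on the other.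

The reactant of the second reaction, `[H]/[O+:8]=[C-:7]/[CH:12](O)[C:10](=C)N`, has four carbon atoms. C7 is drawn with a negative formal charge and two neighbours, C12 and O8. Its double bond runs to O8, which holds one hydrogen and the positive formal charge. C12 carries a hydroxyl group, one hydrogen, C7 and C10. C10 bears an amino group and a double bond to a terminal methylene group. C10-C12 breaks and C7-C10 forms. The whole aminovinyl group walks from C12 to C7, with its amino group and its methylene end untouched. C7-O8 drops to a single bond, and C7-C12 rises to a double bond. At the saddle point C7, C10 and C12 make up a ring of three, and O8 stands outside it. The product, `C=[C:10](N)/[C:7]([OH:8])=[CH:12]\O`, is free of formal charges. O8 is a hydroxyl group on C7, and C12 keeps its own hydroxyl group and its hydrogen. In the reactant C12 lies in the chain between C7 and C10; in the product C7 lies between C12 and C10. New at the end is a pair of neighbouring double bonds, with a hydroxyl group on each carbon of the new one.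

The drawings show where the two reactions are alike. Each starts from a neutral molecule in which a carbon with a negative formal charge is doubly bonded to a positively charged heteroatom that holds hydrogen. In each, a group leaves the hydroxyl-bearing carbon next door and lands on the charged carbon, the bond to the heteroatom is redrawn single, a carbon-carbon double bond appears, and the formal charges vanish. In each, three atoms close the ring at the saddle point and the heteroatom stands outside. The drawings also show where they part. The heteroatom is nitrogen in the first reaction and oxygen in the second. An amide group looks on in the first reaction. What migrates is a hydrogen atom in the first reaction and a carbon atom with its substituents in the second. The second reaction keeps every bond to hydrogen that its reactant has. Read off the lists of bonds, one or more of the bonds that form or break in the first reaction end at a hydrogen atom, in the second reaction none does; both start from one molecule and end as one.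

The level is ωB97M-V/def2-TZVP on geometries from B3LYP-D3(BJ)/def2-SVP in the gas phase throughout; each barrier is counted from the minimum at the reactant end of the path. A frequency calculation at B3LYP-D3(BJ)/def2-SVP gives the zero-point and thermal terms; the temperature is 298.15 K. The barrier of the first reaction, kind by kind, in kcal/mol: 24.1 (electronic energy), 21.1 (with zero-point energy), 21.2 (enthalpy), 21.2 (free energy, harmonic, 1 atm), 21.1 (free energy, low modes after Grimme, 1 M). The second reaction's barrier in kcal/mol: electronic energy 24.7; with zero-point energy 23.4; enthalpy 23.1; free energy (harmonic, 1 atm) 24.3; free energy (low modes after Grimme, 1 M) 24.0. Moving the standard state from 1 atm to 1 M leaves both free-energy barriers as they are: in each reaction one species goes in and one saddle point comes out. Apart from the standard state, the last step moves the first reaction's barrier by -0.1 and the second's by -0.3 kcal/mol: the low modes' treatment after Grimme.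

For the hydrogen migration and the carbon migration the calculation finds that the two barriers, within 1.0 kcal/mol of each other in electronic energy, lie 2.9 kcal/mol apart in free energy (low modes after Grimme, 1 M), the second reaction's the higher. The migration of H3 from C3 to C5 belongs to a family of computed hydrogen shifts: -3.0 kcal/mol is the first reaction's zero-point step; the 830 reactions from one molecule, where a hydrogen goes from carbon to carbon, have a median of -3.7, with the first tenth at -5.2 and the last at -2.7 kcal/mol: it lies between the two tenths. Likewise the migration of C10 from C12 to C7 has its family: among the 665 reactions from one molecule with no hydrogen among the atoms whose bonds form or break, whose changing bonds close a ring of three, the zero-point step has a median of -1.8 and its first and last tenth at -2.6 and -1.0 kcal/mol: the second reaction's, -1.3 kcal/mol, lies between these two tenths. With the hydrogen migration set beside the carbon migration, adding zero-point energy moves the first reaction's barrier by -3.0 and the second reaction's by -1.3 kcal/mol: the first reaction's step is the lower by 1.7 kcal/mol. Counting the bonds to hydrogen off the drawings gives six in `NC(=O)[CH:3](O)[C-:5]=[NH2+:9]` and seven in `[H]/[O+]=[C-]/C(O)C(=C)N`; in the calculation the first reaction has six modes above 2,500 cm-1 in the reactant and five at the saddle point; the second has seven and seven; in both the first count equals the number of bonds to hydrogen atoms. C3-H3 is the bond to hydrogen that breaks, and of the two zero-point steps the modes above 2,500 cm-1 give -4.0 in the first reaction and +0.1 kcal/mol in the second, 4.1 kcal/mol apart, the lower in the first reaction; all other modes together give +1.0 in the first and -1.4 kcal/mol in the second. For the pair of hydrogen migration and carbon migration, the zero-point step is the lower where a hydrogen is among the atoms whose bonds form or break, as in 79 of 100 pairs of this kind. The modes above 2,500 cm-1 are the stretches of the bonds to hydrogen; in the first reaction the one such bond that breaks has no stretch of that kind at the saddle point: it has become the motion over the barrier, which carries no zero-point energy: so the first reaction's barrier with zero-point energy falls.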